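`C/[CH:9]=[N+:6](/C)[O-:8].CCC[C:1]#[N:4]>>CCC[C:1]1=[N:4][C@@H:9](C)[N:6](C)[O:8]1`

`C/[CH:9]=[N+:6](/C)[O-:8].C1COC([C:1]#[N:4])O1>>C[C@H:9]1[N:6](C)[O:8][C:1](C2OCCO2)=[N:4]1`

Taken from left to right as drawn, each of the two reactions is a 1,3-dipolar cycloaddition of a nitrone to a cyano group.

One group separates the two reactions: the propyl member has a propyl group on C1 of the cyano group, and the 1,3-dioxolan-2-yl member has a 1,3-dioxolan-2-yl group on that atom. In both members the left-hand side holds two separate molecules. One is the nitrone, in which C9 carries a methyl group and a hydrogen and is double-bonded to N6, while N6 carries a methyl group and O8, with a formal positive charge on N6 and a formal negative charge on O8. The other is the nitrile, with C1 triple-bonded to N4. The right-hand side holds one neutral molecule, built around a ring of five atoms: C1, N4, C9, N6 and O8. Two bonds form, C9-N4 and O8-C1, and they close that ring. C9-N6 drops to a single bond. The triple bond between N4 and C1 is gone, and a double bond joins those atoms on the right-hand side. The formal charges on N6 and O8 are gone as well. On both sides the changed group sits directly on C1, an atom whose bonds change. The propyl group is joined to C1 through a methylene carbon, the 1,3-dioxolan-2-yl group through the ring carbon that bears both of its oxygens.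

Reactants and products keep the structures optimised at B3LYP-D3(BJ)/def2-SVP, at whichever level their energy is computed; which member has the lower, that is the more negative, reaction energy is said only for differences above 1.0 kcal/mol; the four reaction energies are electronic energies, computed for the gas phase; a reaction energy is, for both members, the difference between the separate, relaxed molecules of the two sides, left-hand side subtracted from right-hand side.

Taken at B3LYP-D3(BJ)/def2-SVP, the reaction energy is -26.0 kcal/mol in the propyl member's case and -29.6 kcal/mol in the 1,3-dioxolan-2-yl member's; the two differ by 3.6 kcal/mol, with the 1,3-dioxolan-2-yl member the lower.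

The propyl member has a reaction energy of -26.6 kcal/mol at ωB97M-V/def2-TZVP, the 1,3-dioxolan-2-yl member one of -30.0 kcal/mol; the 1,3-dioxolan-2-yl member's reaction energy is the lower of the two, by 3.4 kcal/mol.

Subtracting the propyl member's reaction energy from the 1,3-dioxolan-2-yl member's gives the energy of a formal exchange: the 1,3-dioxolan-2-yl member's reaction forwards, the propyl member's backwards.

The step from B3LYP-D3(BJ)/def2-SVP to ωB97M-V/def2-TZVP changes the reaction energy of the propyl member by -0.6 kcal/mol and that of the 1,3-dioxolan-2-yl member by -0.4 kcal/mol; the difference reads -3.6 kcal/mol at B3LYP-D3(BJ)/def2-SVP and -3.4 kcal/mol at ωB97M-V/def2-TZVP and so changes by 0.2 kcal/mol.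

In this class, where 48 pairs of 43 reactions are counted, this change of level shifts a reaction energy by 1.4 kcal/mol and the difference within a pair by 1.0 kcal/mol, median sizes; in eight pairs out of ten the difference changes by at most 1.6 kcal/mol; of 27 pairs with a lower member at B3LYP-D3(BJ)/def2-SVP, that member is still the lower at ωB97M-V/def2-TZVP in 25, the other one in none, and the call is too close in 2; the pairs counted for the class include this pair.

For a pair of the class that was not counted, take the difference as it stands at B3LYP-D3(BJ)/def2-SVP and use that value at ωB97M-V/def2-TZVP: eight pairs out of ten stay within 1.6 kcal/mol; in 25 of the 27 ranked pairs the lower member stays the same; a difference changes by 1.0 kcal/mol in the median, a reaction energy on its own shifts by 1.4 kcal/mol: more, though not twice as much; the 1.6 kcal/mol reflects how the differences scatter, not how accurate either level is.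

For this pair the rule is off by 0.2 kcal/mol, a miss within the 1.6 kcal/mol that covers eight pairs in ten; the ranking is the same both times: the 1,3-dioxolan-2-yl member lies lower at B3LYP-D3(BJ)/def2-SVP and at ωB97M-V/def2-TZVP.

How often such an estimate holds was counted on some computed cases of the class; for further cases it may hold less often.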